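`O=[N+]([O-])c1cccc([N:8]=[N+:6]=[N-:4])c1.C1[CH:5]=[CH:3]1`

Ring where the bonds change, at the saddle point: five atoms, N8, N6, N4, C3 and C5. The step behind it is `O=[N+]([O-])c1cccc([N:8]=[N+:6]=[N-:4])c1.C1[CH:5]=[CH:3]1>>O=[N+]([O-])c1cccc([N:8]2[N:6]=[N:4][C@H:3]3C[C@@H:5]23)c1`.

Start with the left side. The aryl azide `[N-:4]=[N+:6]=[N:8]c1cccc([N+](=O)[O-])c1` has a benzene ring with a nitro group and an azide group meta to each other. N8 is the azide nitrogen bonded to the benzene ring, N6 is the middle one with the formal plus, and N4 is the terminal one with the formal minus. The partner `[CH:3]1=[CH:5]C1` is cyclopropene, a three-membered carbon ring. C3 and C5 are joined by its double bond, and an unlabelled methylene carbon is bonded to both of them. C3 and C5 are alike as drawn, each with one hydrogen.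

Now read the ends. N8 and N4 are the two ends of the azide chain, and C3 and C5 are the two ends of the double bond. Ends meet ends in this one step. N8-C5 forms. N4-C3 forms. Those are the two new bonds, and they close the chain of three nitrogens onto the two carbons.

Then the bookkeeping for `O=[N+]([O-])c1cccc([N:8]2[N:6]=[N:4][C@H:3]3C[C@H:5]32)c1`. N8-N6 drops to a single bond. C5-C3 drops to a single bond. N4-N6 is drawn as a double bond on both sides of the arrow. N8 now has three single bonds, to the benzene ring, to N6 and to C5. The formal plus and minus of the azide are gone from the drawing, while the nitro group stands as it did. The methylene carbon keeps its bonds to C3 and C5, so the three-membered ring stays in the product, and C3 and C5 belong to both of the new fused rings. Each of these two carbons is drawn as a stereocentre.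

No structure was relaxed in a solvent: each number there rests on single points at the gas-phase geometries and is set against the gas phase; energies are electronic, at B3LYP-D3(BJ)/def2-SVP, the barrier counted from the complex of the two partners; 0.5 kcal/mol or less counts as about the same. For this cycloaddition the calculation gives a barrier of 14.9 kcal/mol in the gas phase. In acetonitrile the conductor-like model lowers the barrier by 0.1 kcal/mol and SMD lowers it by 1.3 kcal/mol: the first counts as about the same as in the gas phase. In toluene the conductor-like model leaves the barrier unchanged to the tenth of a kcal/mol and SMD lowers it by 1.6 kcal/mol: the first counts as about the same as in the gas phase. In the conductor-like model the barrier comes out about the same in acetonitrile and in toluene: 0.1 kcal/mol apart. The charges are IAO charges. The labelled atoms are, as drawn, the azide nitrogens N8, N6 and N4 and the ring carbons C3 and C5: N8-C5 forms, N4-C3 forms, N8-N6 drops to a single bond, C5-C3 drops to a single bond, and N4-N6 stands drawn double on both sides. The labelled atoms bear 0.21 e less charge, whatever its sign, at the transition state than at the reactant end of the path. Take 100 steps computed alike whose labelled atoms bear over 0.10 e less charge, signs aside, at the transition state: acetonitrile in the conductor-like model lowers the barrier in 31 of them, leaves it about the same in 36 and raises it in 33; this step is among the 36 with about the same barrier; in SMD acetonitrile lowers this step's barrier.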